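Take the drawing and start with the groups at the reacting atoms: `C[N+:8](C)([O-:7])[CH2:5]/[CH:6]=[CH:2]/C1CC1>>C[N:8](C)[O:7][C@@H:2](C1CC1)[CH:6]=[CH2:5]`. The step drawn here, read from left to right, is a [2,3]-Meisenheimer rearrangement of an allylic amine oxide. What sits on N8? You can read off two methyl groups, O7 and the methylene carbon C5, with a formal plus charge on N8 and a formal minus charge on O7. C5 is joined to C6, and C6 carries a double bond to C2. What else does C2 hold? It has one hydrogen and a cyclopropane ring, a three-membered ring of carbons attached directly to it. Which bonds change? The new bond C2-O7 forms, and C5-N8 breaks. C2-C6 drops to a single bond, and C6-C5 rises to a double bond. What do you have on the right? You have a neutral molecule, with both formal charges gone. O7 now links N8 and C2. C2 is a stereocentre, drawn with one configuration, and it bears hydrogen, O7, the cyclopropane ring and C6. C5 ends as a terminal methylene carbon. All barriers rest on electronic energies from B3LYP-D3(BJ)/def2-SVP; the zero of every barrier is the reactant at its lowest located minimum; a solvent model enters by single points alone, on the geometries optimised in the gas phase. This step's barrier stands at 14.9 kcal/mol in a conductor-like polarizable continuum model of acetonitrile and at 14.0 kcal/mol in the SMD (solvation model based on density) continuum model of acetonitrile: a change of -0.9 kcal/mol. With 89 steps of this class counted, the shifts centre on a median of -1.0 kcal/mol, with eight of ten inside -1.5 kcal/mol to -0.8 kcal/mol; this step is one of the counted; it lies within that span. When a further step of the class is taken up, take 1.0 kcal/mol off the value in the conductor-like model of acetonitrile, and the result estimates that step's barrier in the SMD model of acetonitrile; that estimate has a margin of 0.5 kcal/mol (so far does the span reach from its median); the margin speaks of the shift alone and leaves open whether either model is right. Worked through for this step, 14.9 kcal/mol less 1.0 kcal/mol equals 13.9 kcal/mol, while the SMD model of acetonitrile gives 14.0 kcal/mol, and that leaves 0.1 kcal/mol, inside the margin; the barrier in the conductor-like model of acetonitrile, left as it is, lies 0.9 kcal/mol from the value computed in the SMD model of acetonitrile. On the same geometries the more reliable ωB97M-V/def2-TZVP puts this step's gas-phase barrier 10.2 kcal/mol higher than B3LYP-D3(BJ)/def2-SVP does.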